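The groups at the reacting atoms can be read straight off the drawing: `CC(C)[C:3](=O)[NH:8][CH3:9]>>CC(C)[C:3](=O)[NH2+:8][CH2-:9]`. A hydrogen-nitrogen bond forms and a carbon-hydrogen bond breaks: this step and the other members of its class, steps that start from one molecule, taken from two public data sets and computed anew, share this pattern of bonds. For the class it counts which bonds change and which of them share an atom, nothing else in the molecule; no member has more than 9 non-hydrogen atoms. The starting molecule is a small amide with no charges drawn on it. Its nitrogen, N8, carries one hydrogen and two carbons: the carbonyl carbon C3 and the methyl carbon C9. C3 holds a doubly bonded oxygen and an isopropyl group, whose branching carbon is joined directly to C3 and bears two methyl groups. C3 carries no hydrogen of its own, so the only hydrogens on the carbons next to N8 are the three on C9, and H9 is one of them. C9 and N8 are direct neighbours, so the hydrogen that changes partner starts on the atom next to the one that receives it. The C9-H9 bond breaks, and the N8-H9 bond forms in the same step. New in the product is the N8-H9 bond: N8 now bears two hydrogens and a formal positive charge, and C9, with two hydrogens left, bears a formal negative charge. The two opposite charges stand on adjacent atoms. Counted from the minimum at the reactant end of the path: electronic energies, gas phase, geometries from B3LYP-D3(BJ)/def2-SVP throughout. The barrier of this step: 98.6 kcal/mol at M06-2X/def2-TZVP; 96.5 kcal/mol at ωB97M-V/def2-TZVP; the move, -2.1 kcal/mol. The 223 steps of its class computed alike show -1.2 kcal/mol in the median for that change, eight of ten between -2.5 kcal/mol and 0.0 kcal/mol: this step lies inside that span. A median move of -1.2 kcal/mol is less than the scatter around it: the allowance counts for more than the median; take the barrier at M06-2X/def2-TZVP of a next step computed alike and add the median of its class; the barrier at ωB97M-V/def2-TZVP should lie within 1.3 kcal/mol of that: in the class itself that held for eight of ten or more of the steps. This step's own barriers, 98.6 kcal/mol at M06-2X/def2-TZVP and 96.5 kcal/mol at ωB97M-V/def2-TZVP, differ by 2.1 kcal/mol; once the median is added the distance is 0.9 kcal/mol (the sum: 97.4 kcal/mol): within the allowance. This step belongs to the 223 steps counted.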